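`N#CC[C:9]1=[CH:8][C@@H:4](c2ccccc2)[N:6]=[N:2][CH2:7]1>>N#CC[C:9](/[CH:8]=[CH:4]/c1ccccc1)=[CH2:7].[N:6]#[N:2]`

`COC[C:9]1=[CH:8][C@H:4](c2ccccc2)[N:6]=[N:2][CH2:7]1>>COC[C:9](/[CH:8]=[CH:4]/c1ccccc1)=[CH2:7].[N:6]#[N:2]`

Read from left to right, both reactions drawn here are of one class: each is a retro-Diels-Alder loss of dinitrogen from a 3,6-dihydropyridazine to a diene.

Apart from the configuration drawn at C4, which does not affect the barriers, the single change between the two structures is the group on C9: a cyanomethyl group in the cyanomethyl member, a methoxymethyl group in the methoxymethyl member. Each reactant is a six-membered ring of four carbon atoms and two adjacent nitrogen atoms. Around the ring, C9 is double-bonded to C8, C8 is bonded to C4, C4 to N6, N6 is double-bonded to N2, N2 is bonded to the methylene carbon C7, and C7 is bonded to C9, which closes the ring. C4 carries a hydrogen atom and a phenyl group. In both members two bonds break, C4-N6 and C7-N2, and no bond forms between atoms that were unconnected. The bonds among the remaining ring atoms change in order: C8-C9 drops to a single bond, C4-C8 rises to a double bond, C9-C7 rises to a double bond, and N2-N6 rises to a triple bond. The varied group is attached to C9, an atom that keeps both of its ring neighbours. C9 stands next to C7, one of the two carbon atoms that lose a bond to nitrogen. The products are dinitrogen, formed from N2 and N6, and an open-chain diene in which C7 is a terminal methylene carbon, C9 bears the varied group and C4 bears the phenyl group.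

No structure is optimised anew in the solvent model: the geometries are the gas-phase ones; the kind of energy and the level stay the same throughout: electronic energy, at B3LYP-D3(BJ)/def2-SVP; no lower barrier is named where the two lie within 1.0 kcal/mol; both members' barriers are counted from the reactant at its lowest located minimum.

The cyanomethyl member's barrier stands at 7.5 kcal/mol and the methoxymethyl member's at 6.1 kcal/mol in the gas phase; the gap is 1.4 kcal/mol, and the lower barrier is the methoxymethyl member's.

For the cyanomethyl member the barrier in a conductor-like polarizable continuum model of acetonitrile is 7.9 kcal/mol, for the methoxymethyl member it is 7.2 kcal/mol; at 0.7 kcal/mol apart the two are too close to call.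

Set against the gas phase, the conductor-like model of acetonitrile moves the cyanomethyl member's barrier by +0.4 kcal/mol and the methoxymethyl member's by +1.1 kcal/mol; the gap between the two, counted as the methoxymethyl member's barrier less the cyanomethyl member's, changes from -1.4 kcal/mol to -0.7 kcal/mol, by 0.7 kcal/mol.

Taking the counted pairs of the class together, 315 pairs of 253 reactions, barriers move by 1.9 kcal/mol in the median, gaps by 0.4 kcal/mol, each taken without its sign; in eight of ten pairs the gap moves by 0.8 kcal/mol at most; taken over the 144 pairs whose gap is called in the gas phase: the same order in the conductor-like model of acetonitrile in 124, the other order in 1, too close to call in 19; this pair is among those counted.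

Should a further pair of this class come up, what the gap is in the gas phase serves as the estimate in the conductor-like model of acetonitrile, and eight of ten stay within 0.8 kcal/mol of that; a barrier by itself moves by 1.9 kcal/mol in the median, at least twice as far as a gap (0.4 kcal/mol); these numbers are on the change of medium alone, not on how true the continuum model is.

Worked on this pair: a move of 0.7 kcal/mol, within the allowance of 0.8 kcal/mol; the methoxymethyl member has the lower barrier in the gas phase; in the conductor-like model of acetonitrile the two are too close to call.

How often such an estimate holds was counted on some computed cases of the class; for further cases it may hold less often.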